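A forecaster looking at this step has the drawn structures and the list of bonds that change, and no number from the calculation: no energy, no length, no bond order. The reaction as drawn is `C[C@H](C(F)(F)F)[CH:4]=[O+:7][BH3-:9]>>C[C@H](C(F)(F)F)[CH2:4][O:7][BH2:9]`. The step drawn here, read from left to right, is a hydride shift from boron to carbon in the Lewis adduct of a borane and a carbonyl compound.

On the left, C4 is double-bonded to O7 and carries one hydrogen and a stereocentre, which bears a methyl group and the trifluoromethyl group. O7 carries a formal positive charge and is bonded to B9, which carries a formal negative charge and holds H9 and two further hydrogens. On the right, both formal charges are gone and C4 carries two hydrogens, one of them the former H9. The H9-C4 bond forms, the B9-H9 bond breaks, and C4-O7 drops to a single bond. O7 stays bonded to both C4 and B9. The drawing leaves open how high the barrier stands, how long the two changing bonds are at the saddle point, and how far the step has come there.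

The forecaster reasoned that coordination of the borane at O7 should make C4 strongly electrophilic. The forecaster argued that the inductive pull of the trifluoromethyl group should deplete C4 further. Both effects should lower the cost of delivering H9 to C4. The geometric demands of moving H9 from B9 to C4 would keep the barrier from being trivial. The forecaster judged that the activation should still make it quite low. The forecaster reasoned that the step should be strongly exothermic, since a charge-separated adduct should collapse to a neutral boron-oxygen single bond and a saturated carbon. The forecaster concluded that the transition state should therefore be early. B9-H9 should be stretched only modestly at that point, and H9-C4 should still be long.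

Turning to the calculation, the path runs in one stage. For the energies, barriers are counted from the reactant at its lowest located minimum; unless something else is named they are given in electronic energy, in the gas phase, at ωB97M-V/def2-TZVP//B3LYP-D3(BJ)/def2-SVP. Between the two sides the calculation places a reaction energy in electronic energy between the separate, relaxed molecules of the two sides at ωB97M-V/def2-TZVP//B3LYP-D3(BJ)/def2-SVP in the gas phase that comes to -42.3 kcal/mol.

Next comes the climb to the saddle point. With the saddle point and the minima on both sides kept as optimised at B3LYP-D3(BJ)/def2-SVP, the barrier in electronic energy above the reactant at its lowest located minimum in the gas phase comes to 14.9 kcal/mol at B3LYP-D3(BJ)/def2-SVP, 15.2 kcal/mol at B3LYP/6-31G(d), 13.3 kcal/mol at M06-2X/def2-TZVP, 13.7 kcal/mol at PBE0-D3(BJ)/def2-SVP and 13.2 kcal/mol at ωB97M-V/def2-TZVP. The blind forecast of 13.0 kcal/mol for the barrier in electronic energy above the reactant at its lowest located minimum at ωB97M-V/def2-TZVP//B3LYP-D3(BJ)/def2-SVP in the gas phase was 0.2 kcal/mol too low, which counts as a hit.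

Continuum media enter at this stage, beginning with the two treatments of the nonpolar solvent. Going from the gas phase to a conductor-like polarizable continuum model of toluene at B3LYP-D3(BJ)/def2-SVP, in electronic energy, raises the barrier, counted from the reactant at its lowest located minimum, by 2.1 kcal/mol. The second treatment gives its own figure: going from the gas phase to the SMD (solvation model based on density) continuum model of toluene at B3LYP-D3(BJ)/def2-SVP, in electronic energy, raises the barrier, counted from the reactant at its lowest located minimum, by 1.8 kcal/mol. The polar solvent is handled by the same two treatments. Going from the gas phase to a conductor-like polarizable continuum model of acetonitrile at B3LYP-D3(BJ)/def2-SVP, in electronic energy, raises the barrier, counted from the reactant at its lowest located minimum, by 3.8 kcal/mol. For the other treatment, going from the gas phase to the SMD (solvation model based on density) continuum model of acetonitrile at B3LYP-D3(BJ)/def2-SVP, in electronic energy, raises the barrier, counted from the reactant at its lowest located minimum, by 4.3 kcal/mol.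

The geometry of the moving hydrogen is the next question. On the boron side the calculation sets B9-H9 at 1.22 Å at the reactant end of the path against B9-H9 at 1.24 Å at the transition state. The forecast of 1.35 Å for B9-H9 was 0.11 Å too long. On the carbon side the optimised structures set H9-C4 at 1.10 Å at the product end of the path against H9-C4 at 2.05 Å at the transition state. The forecast of 1.55 Å for H9-C4 was 0.50 Å too short.

There remains the question of how far the bonds have come at the saddle point. For this, bond orders are Wiberg bond orders in the IAO basis and charges are IAO charges, at B3LYP-D3(BJ)/def2-SVP. The saddle point carries H9-C4 with a bond order of 0.07 at the transition state and B9-H9 with a bond order of 0.86. Beside them stand C4-O7 with a bond order of 1.54 and B9-O7 with a bond order of 0.53. Charge offers a second view of the boron end, where the calculation sets -0.25 e on B9 at the reactant end of the path against -0.19 e on B9 at the transition state. The moving hydrogen has -0.02 e on H9 at the reactant end of the path against -0.02 e on H9 at the transition state. Expressed as progress, H9-C4 stands at 5% of its change in bond order, and B9-H9 stands at 10% of its change in bond order. On average the two forming and breaking bonds stand at 7% of their change in bond order, with a synchronicity of 0.62 at the transition state. The blind forecast that the transition state would be early holds: the saddle point is early.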